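What could the forecaster see, and what was hidden from it? It saw the drawn structures, the list of bonds that change, the method and the medium. It saw no energy, no length and no bond order. The starting molecule is `COCCCO`, and with labels the step is `CO[CH2:6][CH2:3][CH2:9][OH:8]>>CO[CH:6]=[CH2:3].[O:8]=[CH2:9].[H][H]`. Four bonds form or break between the two sides. H6-H8 forms. C6-H6 breaks, C3-C9 breaks, and O8-H8 breaks. The fragments are `C=COC`, `C=O` and `[H][H]`, and the reacting atoms close a ring of six atoms at the transition state.

What did the forecaster make of that? The forecaster reasoned that three sigma bonds would be traded for two pi bonds and the bond of molecular hydrogen. It reasoned that the new pi bonds would be weaker than the sigma bonds given up, so that the transition state should lie toward the product side. The forecaster thought that the methoxy group on C6 would help H6 to leave with some hydride character toward H8. It expected this help to be too small to make the step cheap. The forecaster judged that joining a carbon-bound and an oxygen-bound hydrogen in a neutral ring would be demanding, and that so many bonds reorganizing at once should cost a great deal. For the geometry, the forecaster held that cleaving C3-C9 would be the hardest part, so that this bond should be clearly stretched. It expected H6-H8 to be close to made, somewhat longer than in free hydrogen.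

What has to be known to test this? The geometry of the saddle point comes into question at once. There the calculation gives 0.88 Å for H6-H8 and 1.87 Å for C6-H6 and 1.99 Å for C3-C9 and 1.40 Å for O8-H8 at the transition state. Those values need their reference points. The calculation puts C3-C9 at 1.53 Å at the reactant end of the path, and for the hydrogen molecule it puts H6-H8 at 0.76 Å at the product end of the path.

How far has each bond gone? Lengths of different bonds are awkward to set side by side, and a common measure is needed: the charges are IAO charges and the bond orders are of Wiberg's kind, in the IAO basis, at B3LYP-D3(BJ)/def2-SVP. By that measure H6-H8 has made 65% of its change in bond order at the transition state, and C3-C9 has made 50% of its change in bond order. For the two bonds that release the hydrogens, C6-H6 has made 79% of its change in bond order, and O8-H8 has made 68% of its change in bond order. On the whole ring, on average the four forming and breaking bonds stand at 66% of their change in bond order. As for the course of the path, along the path the bonds change in one stage.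

Does H6 carry the hydride character that was pictured? The charges speak to that. The calculation gives 0.10 e on H6 at the reactant end of the path, and then -0.13 e on H6 at the transition state. Its partner carries 0.14 e on H8.

How high is the saddle point? A convention is needed for that: energies are given in electronic energy at M06-2X/def2-TZVP//B3LYP-D3(BJ)/def2-SVP in the gas phase, unless something else is named, and a barrier is counted from the minimum at the reactant end of the path. The calculation gives a barrier of 87.1 kcal/mol in electronic energy above the minimum at the reactant end of the path at M06-2X/def2-TZVP//B3LYP-D3(BJ)/def2-SVP in the gas phase. For the step from end to end it gives a reaction energy of 52.2 kcal/mol in electronic energy between the minima at the two ends of the path at M06-2X/def2-TZVP//B3LYP-D3(BJ)/def2-SVP in the gas phase.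

Now the guesses, one at a time. On the height: the blind forecast of 72.0 kcal/mol for the barrier in electronic energy above the minimum at the reactant end of the path at M06-2X/def2-TZVP//B3LYP-D3(BJ)/def2-SVP in the gas phase came out 15.1 kcal/mol too low. On the new bond between the hydrogens: the blind forecast of 1.02 Å for H6-H8 at the transition state came out 0.14 Å too long, which counts as a hit. On the carbon-carbon bond: the forecast of 2.15 Å for C3-C9 came out 0.16 Å too long. On the place of the saddle point along the path: the blind forecast that the transition state would be late holds: the transition state is late.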